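I start with the reactant as drawn, `C[C:4](=[CH2:2])[O:1][CH2:9]/[CH:8]=[CH:5]/c1cc(F)cc(F)c1`. C4 carries a methyl group and holds a double bond to C2, a methylene end. O1 sits between C4 and C9, so this is an ether oxygen. C9 is a methylene group. C8 is its neighbour, a vinylic carbon with one hydrogen. C5 is double-bonded to C8 and carries the difluorophenyl ring. Each fluorine is bonded to a ring carbon and to no labelled atom. That is my map of the atoms.

C2, C4, O1, C9, C8 and C5 make one chain of six atoms. Its ends are C2 and C5. If those ends meet, a ring of six atoms closes.

Now the step itself: `C[C:4](=[CH2:2])[O:1][CH2:9]/[CH:8]=[CH:5]/c1cc(F)cc(F)c1>>C[C:4]([CH2:2][C@@H:5](c1cc(F)cc(F)c1)[CH:8]=[CH2:9])=[O:1]`. I read the changes off the two sides. C2-C5 forms. O1-C9 breaks. C4-O1 rises to a double bond, so the oxygen ends as a ketone carbonyl. C9-C8 rises to a double bond, which gives a vinyl group. C2-C4 drops to a single bond. C8-C5 drops to a single bond. I keep that list fixed. The product is `[CH2:9]=[CH:8][C@@H:5]([CH2:2][C:4](C)=[O:1])c1cc(F)cc(F)c1`. C5 now holds the aryl ring, the vinyl group and the methylene C2, and C2 is bonded to the carbonyl carbon C4.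

Where is the fork? It lies in no bond. Both paths make and break the same bonds and reach the same product. They go by two names, chair and boat. At each saddle point the six atoms of that chain form a ring, and they lie roughly as in the chair or the boat form of cyclohexane.

The forecaster reasoned that the boat would eclipse the two three-atom fragments. It argued that the filled pi orbitals of those fragments would be pushed into repulsive contact. It thought that the aryl group on C5 would be accommodated well in the chair. It expected an extra penalty from that group in the boat. The forecaster expected that the chair path would have the lower barrier. It judged that the gap would be somewhat wider than in the unsubstituted parent case.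

Unless something else is named, barriers are counted from the reactant at its lowest located minimum and given in electronic energy, in the gas phase, at ωB97M-V/def2-TZVP//B3LYP-D3(BJ)/def2-SVP. On the order of the two barriers, the blind forecast that the chair path would have the lower barrier holds: the barrier in electronic energy above the reactant at its lowest located minimum at ωB97M-V/def2-TZVP//B3LYP-D3(BJ)/def2-SVP in the gas phase on the chair path, 33.0 kcal/mol, is lower than that on the boat path, 35.9 kcal/mol. The blind forecast of 6.0 kcal/mol for the gap by which the chair path would lie below the other, both barriers taken in electronic energy above the reactant at its lowest located minimum at ωB97M-V/def2-TZVP//B3LYP-D3(BJ)/def2-SVP in the gas phase, came out 3.1 kcal/mol too large.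

I put the two paths side by side, and the chair path is favoured over the boat path, of the paths computed. In this calculation, the barrier in electronic energy above the reactant at its lowest located minimum at ωB97M-V/def2-TZVP//B3LYP-D3(BJ)/def2-SVP in the gas phase of the chair path lies 2.9 kcal/mol below that of the boat path.

Next I look at the product side. The reaction energy in electronic energy between the reactant and the product, each at its lowest located minimum at ωB97M-V/def2-TZVP//B3LYP-D3(BJ)/def2-SVP in the gas phase on the boat path, -17.2 kcal/mol, and that on the chair path, -17.2 kcal/mol, are about the same.

Now the saddle points themselves. By bond order is meant the Wiberg bond order in the IAO basis, by charge the IAO charge, at B3LYP-D3(BJ)/def2-SVP. Where does each saddle point stand on its path? The transition state is central in both paths.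

How do the two drawn bonds compare on each path? O1-C9 is further along than C2-C5 at the chair transition state. I turn to the other path, and at the boat transition state, C2-C5 is less advanced than O1-C9.

I want one number for each saddle point, the synchronicity. The synchronicity at the boat transition state, 0.63, is smaller than that at the chair transition state, 0.70.

The remaining measures I take in one go. The two paths are about the same in the mean share of their change in bond order that the two forming and breaking bonds have made, the charge on C2, the charge on O1, the charge on C9 and the charge on C5, all at the transition state.

I read one more pair of barriers. The barrier in electronic energy above the reactant at its lowest located minimum at B3LYP-D3(BJ)/def2-SVP in the gas phase on the chair path, 27.8 kcal/mol, is lower than that on the boat path, 29.8 kcal/mol.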